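`C[C:9](=[O:2])[C:4](CC#N)=[C:1]=[O:3].C1C[C:6](=[O:5])C1>>C[C:9]1=[C:4](CC#N)[C:1](=[O:3])[O:5][C:6]2(CCC2)[O:2]1`

`C[C:9](=[O:2])[C:4](c1ncco1)=[C:1]=[O:3].C1C[C:6](=[O:5])C1>>C[C:9]1=[C:4](c2ncco2)[C:1](=[O:3])[O:5][C:6]2(CCC2)[O:2]1`

The two reactions shown share their class: either one, taken from left to right as drawn, is a [4+2] cycloaddition of an alpha-oxoketene with a carbonyl compound to a 1,3-dioxin-4-one.

Same in both reactions: the left-hand side pairs cyclobutanone, with carbonyl carbon C6 and oxygen O5, with a ketene that also carries an acetyl group. Atom map for that partner: C1 is the ketene carbon, with O3 on it; C4 is the ketene's other carbon; C9 is the acetyl carbonyl carbon, with O2 on it, and it is bonded to C4. Each right-hand side is a single molecule. It has a new ring of six members, which shares one carbon with the cyclobutane ring. Going round the new ring: C9, C4, C1, O5, C6, O2, and back to C9. C6 is the shared carbon.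

Two bonds form, the same two in both reactions: O2-C6 and C1-O5. No pair of atoms bonded on the left-hand side ends up unbonded. What is gone is double-bond character: O2-C9 drops to a single bond, C4-C1 drops to a single bond, and C6-O5 drops to a single bond. C9-C4 rises to a double bond.

The one thing that differs is the group on C4. In the cyanomethyl member it is a methylene bearing a cyano group. In the oxazol-2-yl member it is a ring of five members containing nitrogen and oxygen, attached through the carbon between those two atoms. On both sides the group stands directly on an atom whose bonds change. On the left-hand side, its carrier C4 is bonded to C9 and double-bonded to C1. On the right-hand side, C4 is a member of the new ring, double-bonded to C9 and bonded to C1.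

Both reaction energies are defined alike: the difference between the separate, relaxed molecules of the two sides, with the left-hand side subtracted; what is compared throughout is the electronic reaction energy at B3LYP-D3(BJ)/def2-SVP; the same structures, those optimised in the gas phase, are used in both media; lower means further towards the negative; at 1.0 kcal/mol or less apart, two reaction energies are too close to call.

In the gas phase, -33.2 kcal/mol is computed as the reaction energy of the cyanomethyl member, -30.8 kcal/mol as that of the oxazol-2-yl member; the difference comes to 2.4 kcal/mol, and the lower value belongs to the cyanomethyl member.

Taken in a conductor-like polarizable continuum model of toluene, the reaction energy is -31.6 kcal/mol in the cyanomethyl member's case and -30.1 kcal/mol in the oxazol-2-yl member's: a difference of 1.5 kcal/mol, and the cyanomethyl member lies lower.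

On paper, the oxazol-2-yl member's reaction forwards and the cyanomethyl member's backwards add up to an exchange, whose energy is the oxazol-2-yl member's reaction energy less the cyanomethyl member's.

The cyanomethyl member's reaction energy shifts by +1.6 kcal/mol between the gas phase and the conductor-like model of toluene; the oxazol-2-yl member's shifts by +0.7 kcal/mol; the difference between the two changes by 0.9 kcal/mol, from +2.4 kcal/mol to +1.5 kcal/mol.

From 468 reactions of this class 824 pairs were formed and counted: the median sizes are 0.9 kcal/mol for the shift of a reaction energy and 0.3 kcal/mol for the change of a difference; in eight pairs out of ten the change stays at 0.6 kcal/mol or less; ranking is possible in the gas phase for 551 pairs: in the conductor-like model of toluene the ranking comes out the same in 524, opposite in none, too close to call in 27; this pair is part of that count.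

In the case of one more pair from this class, the difference in the conductor-like model of toluene can be put equal to the one in the gas phase, a rule that is off by 0.6 kcal/mol or less eight times out of ten; in 524 of the 551 ranked pairs the lower member stays the same; one reaction energy alone shifts by 0.9 kcal/mol in the median, at least double the 0.3 kcal/mol of a difference; whether the continuum model is right in itself, these counts do not say.

Carried over unchanged, this pair's difference would be off by 0.9 kcal/mol, outside the 0.6 kcal/mol allowed; in the gas phase as in the conductor-like model of toluene, the lower reaction energy belongs to the cyanomethyl member.

How often such an estimate holds was counted on some computed cases of the class; for further cases it may hold less often.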